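We put `C[C:10](=O)[NH:4][CH:7]=O>>C[CH:10]=O.O=[C:7]=[NH:4]` on the board as the first reaction, and beside it `[H]/[N:14]=[C:12](\N)[O:9][CH2:5][O:3][CH2:2]C>>[O:3]=[CH2:5].C[CH2:2][NH:14][C:12](N)=[O:9]` as the second reaction. Between the imide that splits into acetaldehyde and isocyanic acid and the isourea that sheds formaldehyde and leaves ethylurea, which barrier stands higher, and does that order stay in place all the way from the electronic energy to the free energy?

Let us take the first reaction slowly, beginning on the left of the arrow. The reactant is one open-chain molecule with a nitrogen at its centre. That nitrogen, N4, carries three things: an acetyl group through C10, a formyl group through C7, and its own hydrogen. The molecule is an imide with two different acyl groups on one nitrogen. C10 bears a methyl group and a carbonyl oxygen. C7 bears the other carbonyl oxygen and the hydrogen H7. We count the bonds to hydrogen on the drawing and reach five: three in the methyl group, one on N4, and C7-H7.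

Now the right of the arrow, where two molecules stand. One is acetaldehyde: C10 has kept its methyl group and its oxygen, and it now carries the former H7. The other is isocyanic acid, in which N4 still holds its own hydrogen and C7 still holds its oxygen. Bond by bond, C10-H7 forms. C7-H7 breaks. C10-N4 breaks. N4-C7 rises to a double bond. H7 has gone from the formyl carbon to the acetyl carbon, and the acetyl carbon has parted from the nitrogen. C7 ends with two double bonds, one to its oxygen and one to N4, and that arrangement appears nowhere on the left. The reacting atoms form a ring of four atoms at the transition state: C10, N4, C7 and H7.

Now the second reaction. Its reactant is again one open-chain molecule, of another sort. C12 carries three things: an imino nitrogen, N14, with its hydrogen; an amino group; and an oxygen, O9. The molecule is an isourea. O9 is bonded to the methylene carbon C5. C5 is bonded to a further oxygen, O3. O3 is bonded to the methylene carbon C2, and C2 bears a methyl group. O9 therefore bears an ethoxymethyl group. Counting the bonds to hydrogen here gives ten: one on N14, two in the amino group, two on C5, two on C2 and three in the methyl group. The left side holds no carbonyl group at all.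

On the right stand formaldehyde, made of C5 and O3 with their hydrogens, and ethylurea, in which C2 is bonded to N14 and C12 carries O9 as its carbonyl oxygen. Bond by bond, C2-N14 forms. C2-O3 breaks. C5-O9 breaks. C5-O3 rises to a double bond. C12-O9 rises to a double bond. C12-N14 drops to a single bond. The ethyl group has gone from O3 to N14, and the methylene unit has left as formaldehyde. Every bond to hydrogen on the left stands again on the right, and the amino group stays on C12 throughout. Six atoms make up the ring of reacting atoms at the transition state: C2, O3, C5, O9, C12 and N14.

We can now hold the two drawings next to each other. In each, one bond forms and two bonds break, and one of the two products is an aldehyde. What travels is different: in the first reaction a hydrogen passes between two carbons, and in the second reaction an ethyl group passes from an oxygen to a nitrogen. The ring of reacting atoms has four members in the first reaction and six in the second. Carbon-oxygen double bonds number two on both sides of the first reaction, and they go from none to two across the second reaction. A carbon-nitrogen double bond appears in the first reaction and disappears in the second. The two reactants differ in much else besides, from the atoms they hold to the groups they bear. Setting the two drawings side by side, we note that one or more of the bonds that form or break in the first reaction end at a hydrogen atom, in the second reaction none does; both start from one molecule and end as more than one; the two are paired because their electronic barriers lie within 5.0 kcal/mol, their heavy atoms within three, they share no molecule and are not of one class.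

All barriers here stand at ωB97M-V/def2-TZVP on geometries from B3LYP-D3(BJ)/def2-SVP in the gas phase; each barrier is counted from the minimum at the reactant end of the path. Temperature 298.15 K; zero-point and thermal terms from a frequency calculation at B3LYP-D3(BJ)/def2-SVP.

For the first reaction, in kcal/mol: 74.0 in electronic energy, 69.8 with zero-point energy, 69.8 as an enthalpy, 69.7 as a free energy (harmonic, 1 atm), 69.8 as a free energy (low modes after Grimme, 1 M).

From electronic energy to free energy, the second reaction's barrier in kcal/mol reads 72.3 (electronic energy), 69.2 (zero-point energy added), 69.3 (enthalpy), 69.7 (free energy, harmonic, 1 atm), 69.4 (free energy, low modes after Grimme, 1 M).

Back on the board, the imide stands alone on the left of one arrow and the isourea alone on the left of the other. From 1 atm to 1 M neither free-energy barrier moves: in each reaction one species becomes one saddle point. What is left of the last step once the standard state is set aside, about +0.1 in the first reaction and about -0.4 kcal/mol in the second, is the low modes' treatment after Grimme.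

In electronic energy the first reaction's barrier is the higher by 1.7 kcal/mol; in free energy (low modes after Grimme, 1 M) the two lie within 1.0 kcal/mol of each other: the gap has closed to within that mark. Zero-point energy gives -1.1, the step to enthalpy -0.1, the step to free energy -0.5 and the last step +0.4 kcal/mol to the first reaction's barrier less the second's: in sum -1.3 kcal/mol, from +1.7 kcal/mol in electronic energy to +0.4 kcal/mol in free energy (low modes after Grimme, 1 M); a plus raises the first reaction's barrier against the second's. Of the four steps zero-point energy moves the gap most; among pairs of this kind (a hydrogen at the changing bonds in one reaction alone; both from one molecule to more than one) drawn as this one is, computed alike, in which one step leads at all, it is that step in 81 of every 100. Adding zero-point energy moves the first reaction's barrier by -4.2 and the second reaction's by -3.1 kcal/mol: the first reaction's step is the lower by 1.1 kcal/mol.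

C7-H7 joins the formyl carbon to its hydrogen, at the formyl end of the imide. Read against both drawings, above 2,500 cm-1 the first reaction has five modes in the reactant and four at the saddle point, the second ten and ten; in both the first count equals the number of bonds to hydrogen atoms; the first reaction has one such mode fewer at its saddle point and one bond to hydrogen that breaks, C7-H7; the second reaction has none fewer and none that breaks.

Taking the hydrogens of the imide and the isourea, and then everything else, the modes above 2,500 cm-1 move the first reaction's barrier by -4.3 and the second's by -0.3 kcal/mol: the first reaction's part is the lower by 4.0 kcal/mol; all other modes together move the first's by +0.1 and the second's by -2.8 kcal/mol.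

In our pair the imide is the reactant that passes a hydrogen from one carbon to another, and the zero-point step is the lower where a hydrogen is among the atoms whose bonds form or break, as in 82 of 100 pairs of this kind; here every pair of the kind is counted, whichever step leads, and only the two zero-point steps are compared.

In the first reaction one stretch of a bond to hydrogen, a mode above 2,500 cm-1, is there in the reactant and not at the saddle point: that of the bond that breaks; its zero-point energy comes off the barrier; of the 4.0 kcal/mol that the modes above 2,500 cm-1 put between the two zero-point steps, all other modes together take back 2.9 kcal/mol.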